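How far off was a forecast made from the structures alone for this step, and in which direction?

Let us begin with what the forecaster could see, and what it could not. It had the structures in front of it, along with the bonds that change, the level and the medium, and it had no number of the calculation. So look first at what it looked at. The step as drawn is `C/[CH:3]=[CH:7]/Cl.Clc1ccc([C:6](=[O:1])[O:9][OH:4])cc1>>C[C@H:3]1[C@H:7](Cl)[O:4]1.Clc1ccc([C:6]([OH:1])=[O:9])cc1`. As drawn, from left to right, this step is an epoxidation of an alkene by a peracid (the Prilezhaev reaction). Partner A is `C/[CH:3]=[CH:7]/Cl`, which bears C3 and C7, and partner B is `[O:1]=[C:6]([O:9][OH:4])c1ccc(Cl)cc1`, which bears O1, O4, H4, C6 and O9.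

Read the drawing slowly. In partner A, C3 carries the methyl group, C7 carries the chlorine, and the two are joined by a double bond. In partner B, a chain runs from the carbonyl carbon C6 through O9 to O4, O4 carries H4, and O1 is the carbonyl oxygen on C6. The aromatic ring of partner B carries a chlorine of its own. Across the arrow, C3-O4 and C7-O4 form, so O4 ends up bonded to both alkene carbons. H4-O1 forms as O4-H4 breaks, and O4-O9 breaks as well. C3-C7 drops to a single bond, C6-O1 drops to a single bond, and O9-C6 rises to a double bond.

The forecaster reasoned that O4 would go over to the double bond as an electrophile. The forecaster expected the chlorine on C7 to make the double bond less nucleophilic and to raise the barrier. The forecaster thought the chlorine on the ring of partner B should make the peracid slightly more electrophilic and offset part of that. The forecaster pictured O4 as only partly transferred at the transition state, so C3-O4 should still be stretched beyond its final length. The forecaster thought H4 would stay largely on O4 at that point, and that H4-O1 would be only partly tightened. The forecaster concluded that the transition state should be early, since the carbon-oxygen bonds would be short of their final lengths and the proton would have moved a small way.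

With that in hand, turn to the calculation. One convention comes first: what follows is enthalpy at ωB97X-D/def2-SVP on geometries from B3LYP-D3(BJ)/def2-SVP in the gas phase, with each barrier counted from the complex of the two partners, wherever nothing else is named.

Which pairing of frontier orbitals lies closer in energy? The gap from the HOMO of partner A to the LUMO of partner B at B3LYP-D3(BJ)/def2-SVP, 4.6 eV, is smaller than the gap from the HOMO of partner B to the LUMO of partner A at B3LYP-D3(BJ)/def2-SVP, 7.4 eV.

What does it cost to bring each partner into its saddle-point shape? The electronic distortion energy of partner B at B3LYP-D3(BJ)/def2-SVP in the gas phase, 28.1 kcal/mol, is larger than that of partner A, 2.5 kcal/mol. And what comes back from the contact between them? The calculation has an electronic interaction energy of -17.7 kcal/mol between the two distorted partners at the transition state at B3LYP-D3(BJ)/def2-SVP in the gas phase.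

Now the climb from the complex of the two partners, on the same geometries at several levels. Keeping the structures of the saddle point and of the minima on both sides as B3LYP-D3(BJ)/def2-SVP gave them, the barrier in enthalpy above the complex of the two partners in the gas phase is 17.2 kcal/mol at B3LYP-D3(BJ)/def2-SVP, 31.0 kcal/mol at M06-2X/def2-TZVP, 27.0 kcal/mol at ωB97M-V/def2-TZVP, 26.6 kcal/mol at ωB97X-D/def2-TZVP and 26.5 kcal/mol at ωB97X-D/def2-SVP. The blind forecast of 17.0 kcal/mol for the barrier in enthalpy above the complex of the two partners at ωB97X-D/def2-SVP//B3LYP-D3(BJ)/def2-SVP in the gas phase was 9.5 kcal/mol too low.

With the height settled, go to the geometry of the saddle point, and begin at the carbon that bears the methyl group. The optimised structure has C3-O4 measuring 1.96 Å at the transition state. The forecast of 2.05 Å for C3-O4 was 0.09 Å too long, which counts as a hit. Put C7 beside it. C3-O4 at the transition state, 1.96 Å, is shorter than C7-O4, 2.18 Å.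

Turn then to the proton and the oxygen that receives it. The saddle point has H4-O1 measuring 1.62 Å at the transition state. The forecast of 1.60 Å for H4-O1 was 0.02 Å too short, which counts as a hit. On the other side of H4, the path goes from O4-H4 measuring 0.99 Å at the reactant end of the path to O4-H4 measuring 1.02 Å at the transition state. Across the oxygen-oxygen bond, it goes from O4-O9 measuring 1.42 Å at the reactant end of the path to O4-O9 measuring 1.85 Å at the transition state.

Now the look of the saddle point as a whole. The bond orders are of Wiberg's kind, in the IAO basis, at B3LYP-D3(BJ)/def2-SVP. At the two carbons, C3-O4 stands at 41% of its change in bond order at the transition state, and C7-O4 stands at 27% of its change in bond order. For the oxygen-oxygen bond, O4-O9 stands at 49% of its change in bond order. Around the proton, H4-O1 stands at 15% of its change in bond order, and O4-H4 stands at 11% of its change in bond order. Along the path H4-O1 and O4-H4 change together. The several forming and breaking bonds have made 28% of their change in bond order on average at the transition state. The blind forecast that the transition state would be early holds: the saddle point is early.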